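Read the drawing for what sits on the reacting atoms: `CC(C)C[C:9]#[N+:4][S-:7].FC(F)(F)[C:1]#[CH:5]>>CC(C)C[c:9]1[n:4][s:7][c:1](C(F)(F)F)[cH:5]1`. C9 carries an isobutyl group: its methylene carbon is bonded straight to C9, and the branch point with the two methyl groups is the next carbon out. N4 carries no group at all; it is bonded to C9 and to S7 and to nothing else. S7 is the end atom of the chain and bears the formal negative charge, while N4 bears the formal positive charge. On the alkyne, C1 carries the trifluoromethyl group and C5 carries a hydrogen. As drawn, from left to right, this step is a 1,3-dipolar cycloaddition of a nitrile sulfide to an alkyne.

Take the partners one at a time. The left-hand molecule, `CC(C)C[C:9]#[N+:4][S-:7]`, is a chain of three reacting atoms, C9, N4 and S7, with a triple bond drawn between C9 and N4. The right-hand molecule, `[CH:5]#[C:1]C(F)(F)F`, is a terminal alkyne, with three fluorines on the carbon attached to C1.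

Two bonds form. C9-C5 joins the carbon end of the chain to the alkyne carbon with the hydrogen. S7-C1 joins the sulfur end of the chain to the alkyne carbon with the trifluoromethyl group. C9-N4 and C5-C1 are each drawn as triple bonds on the left and stand as ring bonds on the right. What a chemist wants to know about this pair is how much of C9-C5 and of S7-C1 is there at the saddle point.

The product is `CC(C)C[c:9]1[cH:5][c:1](C(F)(F)F)[s:7][n:4]1`, a five-membered ring of three carbons, one nitrogen and one sulfur. Walk round it from the sulfur. S7 is bonded to C1, which keeps the trifluoromethyl group. C1 is bonded to C5, which keeps its hydrogen. C5 is bonded to C9, which keeps the isobutyl group. C9 is bonded to N4, and N4 closes the walk at S7. As drawn, the trifluoromethyl group ends up next to the ring sulfur, the isobutyl group next to the ring nitrogen, and the lone ring hydrogen sits on the carbon between them.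

At B3LYP-D3(BJ)/def2-SVP in the gas phase: electronic energies, counted from the complex of the two partners; a bond's progress is the share made of its change in Wiberg bond order between the path's two ends. 6.6 kcal/mol is the barrier, -81.4 kcal/mol the reaction energy. The saddle point in numbers: C9-C5 2.36 Å (bond order 0.20) and S7-C1 2.74 Å (bond order 0.20). At the saddle point the two forming bonds have come 16% of their way on the mean; its class, 205 steps computed alike, has a median of 18%, with eight of ten from 16% to 20%: this step lies at the lower edge of that span, within a point of its end. These steps split at their median reaction energy, -75.4 kcal/mol: the more downhill half has its saddle points at a median of 17%, the other half at 19%: in this class the bonds have come less far at the saddle points of the more downhill steps; this step is of the more downhill half. Its class beside two others computed alike, in the order of their median reaction energies; each gives that median and the median of how far the bonds have come at the saddle points: this step's class, 205 steps: -75.4 kcal/mol, 18%; a cycloreversion of a primary ozonide to a carbonyl oxide and a carbonyl compound, 32 steps: -10.1 kcal/mol, 54%; a [1,5]-sigmatropic shift of a silyl group around a cyclopentadiene ring, 152 steps: +1.4 kcal/mol, 51%. Eight of ten or more of the steps of this step's class keep within 2 points of its median; allow for as much on a next step of the class; less far the more downhill that next step is.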